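Question: for the step `c1(cc(c(OC)cc1)NC(=O)O[C@H]1C[C@@]23C[C:5]([O:6][CH2:3][CH:9]=[CH2:7])=[CH:4][C@@]3(C1)CCCC2)C>>N(C(=O)O[C@@H]1C[C@@]23[C@H:4]([C:5](C[C@@]2(CCCC3)C1)=[O:6])[CH2:7][CH:9]=[CH2:3])c1c(OC)ccc(C)c1`, how high is the barrier, and how long are the bonds C7-C4 and C3-O6 at the transition state?

The forecaster thought of the parent rearrangement at first sight of the allyl enol ether, and it expected the parent's barrier to serve as the yardstick. Two features were expected to pull in opposite directions. The forecaster reasoned that the five-membered ring around the enol double bond would gain slightly as C4 rehybridised. It also reasoned that the quaternary ring-fusion carbon beside C4 would make the approach of C7 costly. The forecaster judged that this cost would offset that gain and probably a little more, and it concluded that the barrier would lie close to the parent value. The forecaster reasoned that the same cost would also shape the transition state. The forecaster expected both lengths at the transition state to lie toward the longer side of the normal range.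

Now the structures as drawn. In the reactant O6 joins C5 to the allyl chain through C3, and C7 is the terminal methylene of that chain. In the product C7-C4 is a new bond, C3-O6 is lost, and O6 is the ketone oxygen on C5. C5-C4 falls to a single bond, O6-C5 turns into a double bond, C9-C3 turns into a double bond and C7-C9 falls to a single bond. C4 carries the allyl chain through C7, and C3 is the terminal methylene of the product.

This is the Claisen rearrangement of an allyl enol ether. The origin of the energies and coordinates is OrbMol v2, a neural network potential. Gas-phase electronic energy is meant, measured from the reactant-side minimum, save where noted.

How high is the step? In the calculation it has a barrier of 31.4 kcal/mol. The blind forecast of 30.0 kcal/mol for the barrier proved 1.4 kcal/mol too low. The step as a whole comes to a -16.0 kcal/mol reaction energy, from one end of the path to the other. The path was traced from a single starting conformer.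

Next come the bonds themselves, beginning with the new one. The product holds C7-C4 at 1.54 Å in the path's last minimum, and the saddle point holds C7-C4 at 2.25 Å at the saddle point. The forecast of 2.35 Å for C7-C4 lay 0.10 Å too long.

How far have the bonds changed at this geometry? The bond orders are of Wiberg's kind, taken from GFN2-xTB. The forming bond shows a bond order of 0.33 for C7-C4 at the transition state. Within the allyl part the saddle point has a bond order of 1.39 for C9-C3 and a bond order of 1.54 for C7-C9. The atoms of the former enol show a bond order of 1.43 for C5-C4 and a bond order of 1.40 for O6-C5. The breaking bond comes with a bond order of 0.43 for C3-O6.

There remains the length of that breaking bond. The optimised reactant has C3-O6 measuring 1.43 Å at the path's reactant end. The saddle point has C3-O6 of length 1.90 Å at the transition state. The forecast of 1.95 Å for C3-O6 came out 0.05 Å too long. The potential aims to copy ωB97M-V/def2-TZVPD. To match DFT on similar steps, the energy of the saddle point was lowered by three tenths of a kcal/mol.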